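How high is the barrier for `[CH:1]#[N+:2][CH2-:5].CC(=O)OC[C:3]#[C:7]C>>CC(=O)OC[C:3]1=[C:7](C)[CH:1]=[N:2][CH2:5]1`, and what does its transition state look like?

Good question, and we can begin where the forecaster began. On seeing these structures, the forecaster thought that the unit C1, N2, C5 should be very reactive and should need only a slight bend to reach the transition state. Let us look at what lay in front of it.

The step drawn here, read from left to right, is a 1,3-dipolar cycloaddition of a nitrile ylide to an alkyne. Partner A is `[CH:1]#[N+:2][CH2-:5]`, which bears C1, N2 and C5, and partner B is `C[C:7]#[C:3]COC(C)=O`, which bears C3 and C7.

Read the drawing slowly. C1 carries one hydrogen and is triply bonded to N2. N2 has a formal positive charge, and C5 has a formal negative charge and two hydrogens. In the other molecule, C3 and C7 are joined by a triple bond. C7 bears a methyl group, while C3 bears a methylene group linked through an oxygen to an acetyl group. In the product, C1 is joined to C7 and C5 is joined to C3. Two bonds form, C1-C7 and C5-C3, and the atoms C1, N2, C5, C3 and C7 make a five-membered ring with two double bonds in it.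

Back to the forecaster's reasoning. The forecaster reasoned that neither group on partner B would conjugate with the triple bond. It expected both groups to add some cost as well. From these points the forecaster guessed a value for the barrier above the complex of the two partners. The forecaster reasoned, probably mistakenly, that C5 should be the more nucleophilic end of partner A, with C1 the less nucleophilic one (in a simple nitrile ylide the more nucleophilic end is usually the nitrile carbon, here C1); it expected the C5-C3 contact to be the shorter at the transition state and the C1-C7 contact to stay long. The forecaster concluded that the transition state should be early. It reasoned that a reactive partner A and a strongly exothermic ring closure should place the saddle point there.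

Now we can go to the calculation, one question at a time. The optimised saddle point has a single imaginary frequency of 375i cm-1. Along the path the bonds change in one stage.

Take the contact to the carbon with the methyl group. The saddle point has C1-C7 at 2.41 Å at the transition state. The forecast of 2.65 Å for C1-C7 came out 0.24 Å too long.

Now go to the other end of the ring. There the structure has C5-C3 at 2.50 Å. The forecast of 2.25 Å for C5-C3 came out 0.25 Å too short. Setting the two side by side, C5-C3 at the transition state, 2.50 Å, is longer than C1-C7, 2.41 Å. The finished ring has C1-C7 at 1.48 Å at the product end of the path and C5-C3 at 1.50 Å. Along the reaction coordinate, C1-C7 makes up 56% of the stretching of the two forming bonds in the imaginary mode, and C5-C3 makes up 44% of the stretching of the two forming bonds in the imaginary mode.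

Distances are one measure, and electrons give us another. By bond order is meant the Wiberg bond order in the IAO basis, by charge the IAO charge, at B3LYP-D3(BJ)/def2-SVP. The saddle point has a bond order of 0.22 for C1-C7 at the transition state and a bond order of 0.20 for C5-C3. Elsewhere in the forming ring the structure has a bond order of 2.56 for C7-C3 and a bond order of 1.48 for N2-C5. C1-C7 has made 20% of its change in bond order, and C5-C3 has made 19% of its change in bond order. On average the two forming bonds stand at 20% of their change in bond order. C1-C7 and C5-C3 are about equally far along at the transition state. The blind forecast that the transition state would be early holds: the saddle point is early.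

How much charge has moved by then? Partner A has given up 0.10 e of charge at the transition state, and partner B has taken up 0.10 e of charge at the transition state. In the frontier orbitals of the two partners, the gap from the HOMO of partner B to the LUMO of partner A at B3LYP-D3(BJ)/def2-SVP, 6.6 eV, is larger than the gap from the HOMO of partner A to the LUMO of partner B at B3LYP-D3(BJ)/def2-SVP, 6.0 eV.

That leaves the energies, which answer your first question. What follows is electronic energy at ωB97M-V/def2-TZVP on geometries from B3LYP-D3(BJ)/def2-SVP in the gas phase wherever nothing else is named, with each barrier counted from the complex of the two partners. Begin with the price of reshaping the partners: the electronic distortion energy of partner A at B3LYP-D3(BJ)/def2-SVP in the gas phase, 10.1 kcal/mol, is larger than that of partner B, 8.2 kcal/mol. Against that price stands an electronic interaction energy of -11.3 kcal/mol between the two distorted partners at the transition state at B3LYP-D3(BJ)/def2-SVP in the gas phase. The whole path has a reaction energy in electronic energy between the minima at the two ends of the path at ωB97M-V/def2-TZVP//B3LYP-D3(BJ)/def2-SVP in the gas phase that comes to -90.0 kcal/mol.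

And the climb itself? Keeping the structures of the saddle point and of the minima on both sides as B3LYP-D3(BJ)/def2-SVP gave them, the barrier in electronic energy above the complex of the two partners in the gas phase is 14.4 kcal/mol at B3LYP-D3(BJ)/def2-SVP, 12.9 kcal/mol at B3LYP-D3(BJ)/6-31G(d), 13.6 kcal/mol at B3LYP-D3(BJ)/def2-TZVP, 14.0 kcal/mol at M06-2X/6-311+G(d,p) and 14.5 kcal/mol at ωB97M-V/def2-TZVP. The blind forecast of 9.0 kcal/mol for the barrier in electronic energy above the complex of the two partners at ωB97M-V/def2-TZVP//B3LYP-D3(BJ)/def2-SVP in the gas phase came out 5.5 kcal/mol too low.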